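Two molecules meet in each member. The five-membered ring `Cl[C:9]1=[CH:1]C[CH:2]=[CH:7]1` carries chlorine on C9, next to C1, and a methylene group links C1 to C2. Its four-carbon diene runs C1, C9, C7, C2, with C1 and C2 at the ends. The difluoromethyl member brings `FC(F)[CH:3]=[O:8]`, with its group on C3, the carbonyl carbon. The 2-methoxyphenyl member brings `COc1ccccc1[CH:3]=[O:8]`, with its group on that same C3. Nothing else differs.

The reaction as drawn is `Cl[C:9]1=[CH:1]C[CH:2]=[CH:7]1.FC(F)[CH:3]=[O:8]>>FC(F)[C@@H:3]1[C@@H:2]2C[C@@H:1]([C:9](Cl)=[CH:7]2)[O:8]1`. C2-C3 forms and C1-O8 forms. C3-O8, C1-C9 and C2-C7 drop to single bonds, and C7-C9 rises to a double bond. The group that is changed stands directly on C3, an atom of the new C2-C3 bond.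

What should that group do to the barrier? The forecaster reasoned that the difluoromethyl group would pull electron density from the carbonyl and make C3 a stronger electrophile, with no conjugation to give up. The 2-methoxyphenyl group was expected to do the opposite: its ring would lose part of its conjugation with the carbonyl as C3 rehybridized, and its methoxy group would make the carbonyl a poorer acceptor. The forecaster concluded that both effects would push the same way, and that the difluoromethyl member would have the lower barrier by a clear gap.

The setting, unless another is named: electronic energy, ωB97M-V/def2-TZVP//B3LYP-D3(BJ)/def2-SVP, the gas phase, with a barrier measured from the separated molecules. Each member's transition state is the exo one; the endo paths are not compared here. As to the order of the two members, the blind forecast that the difluoromethyl member would have the lower barrier holds: the barrier in electronic energy above the separated molecules at ωB97M-V/def2-TZVP//B3LYP-D3(BJ)/def2-SVP in the gas phase for the 2-methoxyphenyl member, 21.6 kcal/mol, is higher than that for the difluoromethyl member, 16.3 kcal/mol. The blind forecast of 5.0 kcal/mol for the gap by which the difluoromethyl member would lie below the other, both barriers taken in electronic energy above the separated molecules at ωB97M-V/def2-TZVP//B3LYP-D3(BJ)/def2-SVP in the gas phase, came out 0.3 kcal/mol too small, which counts as a hit. From one member to the other, the barrier in electronic energy above the separated molecules at ωB97M-V/def2-TZVP//B3LYP-D3(BJ)/def2-SVP in the gas phase of the 2-methoxyphenyl member lies 5.3 kcal/mol above that of the difluoromethyl member.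

What do the two transition states look like? Charges are IAO charges and bond orders are Wiberg bond orders in the IAO basis, at B3LYP-D3(BJ)/def2-SVP. The changed group sits on C3. The bond to ask about next is C2-C3. C2-C3 at the transition state of the difluoromethyl member, 1.95 Å, is shorter than that bond at the transition state of the 2-methoxyphenyl member, 2.03 Å. The other new bond joins O8 to C1. C1-O8 at the transition state of the 2-methoxyphenyl member, 1.97 Å, is shorter than that bond at the transition state of the difluoromethyl member, 2.16 Å. Inside the difluoromethyl member, at the transition state of the difluoromethyl member, C1-O8 is less advanced than C2-C3. As for the place on the path, the transition state is central in both members. On the reacting atoms, the two members are about the same in the charge on C2, the charge on C1, the charge on C3 and the charge on O8, all at the transition state.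

Where does the step end? Across the two members, the reaction energy in electronic energy between the separate, relaxed molecules of the two sides at ωB97M-V/def2-TZVP//B3LYP-D3(BJ)/def2-SVP in the gas phase for the difluoromethyl member, -18.2 kcal/mol, is lower than that for the 2-methoxyphenyl member, -10.7 kcal/mol.

Does the barrier go along with the C1-O8 distance at the transition state?

In this pair the lower barrier in electronic energy above the separated molecules at ωB97M-V/def2-TZVP//B3LYP-D3(BJ)/def2-SVP in the gas phase goes with the longer C1-O8 distance at the transition state.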